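Question: how high is the barrier of this step, and which number does "the barrier" stand for as the kind of energy, the level and the medium change?

The step as drawn is `C[Si](C)(C)[C@H:5]([CH2:4][CH:6]=[CH2:8])[C:9](Cl)=[CH2:3]>>C[Si](C)(C)/[CH:5]=[C:9](/Cl)[CH2:3][CH2:8][CH:6]=[CH2:4]`. C5 carries the trimethylsilyl group and is bonded to C4 and C9. C9 carries the chlorine and is doubly bonded to C3. C4 is a methylene group linked to C6, and C6 is doubly bonded to C8. The bond C8-C3 forms and C4-C5 breaks. C6-C4 and C5-C9 each rise to a double bond, while C8-C6 and C9-C3 each drop to a single bond. As drawn, from left to right, this step is a Cope rearrangement. The reacting atoms form a ring of six atoms at the transition state, in a chair shape.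

The forecaster reasoned that the trimethylsilyl group on C5 would stabilise partial radical or carbanionic character as C4-C5 loosened. It reasoned that the chlorine on C9 would mildly stabilise the delocalised allylic character. The forecaster expected both groups to bring the barrier under that of the bare diene. The forecaster judged that going from a disubstituted to a trisubstituted alkene would release energy. Silicon on a vinyl carbon was thought to release energy too. The step should therefore run moderately downhill.

Unless something else is named, an energy here is an electronic energy at ωB97M-V/def2-TZVP on geometries from B3LYP-D3(BJ)/def2-SVP in the gas phase and a barrier is counted from the reactant at its lowest located minimum. The calculation gives a barrier of 36.1 kcal/mol above the reactant at its lowest located minimum, in electronic energy at ωB97M-V/def2-TZVP//B3LYP-D3(BJ)/def2-SVP in the gas phase. The blind forecast of 30.0 kcal/mol for the barrier in electronic energy above the reactant at its lowest located minimum at ωB97M-V/def2-TZVP//B3LYP-D3(BJ)/def2-SVP in the gas phase lies 6.1 kcal/mol under the calculated value.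

Zero-point energy is the vibrational energy that a molecule keeps even in its lowest state. With that term included, the step has a barrier of 35.4 kcal/mol above the reactant at its lowest located minimum, in electronic energy with zero-point energy at ωB97M-V/def2-TZVP//B3LYP-D3(BJ)/def2-SVP in the gas phase. Enthalpy brings a barrier of 34.8 kcal/mol above the reactant at its lowest located minimum, in enthalpy at ωB97M-V/def2-TZVP//B3LYP-D3(BJ)/def2-SVP in the gas phase. Free energy comes next, with a barrier of 36.3 kcal/mol above the reactant at its lowest located minimum, in free energy (harmonic, 1 M) at ωB97M-V/def2-TZVP//B3LYP-D3(BJ)/def2-SVP in the gas phase. Treating the low modes after Grimme gives a barrier of 36.1 kcal/mol above the reactant at its lowest located minimum, in free energy (low modes after Grimme, 1 M) at ωB97M-V/def2-TZVP//B3LYP-D3(BJ)/def2-SVP in the gas phase.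

The geometries now stay as they are and the level changes: one set of structures, the saddle point and the minima on both sides as optimised at B3LYP-D3(BJ)/def2-SVP, gives a barrier in electronic energy above the reactant at its lowest located minimum in the gas phase of 31.3 kcal/mol at B3LYP-D3(BJ)/def2-SVP, 34.1 kcal/mol at M06-2X/6-311+G(d,p), 33.9 kcal/mol at M06-2X/6-31G(d), 36.1 kcal/mol at ωB97X-D/def2-TZVP and 36.1 kcal/mol at ωB97M-V/def2-TZVP.

Solvent comes last. The barrier, counted from the reactant at its lowest located minimum, moves by 0.8 kcal/mol on the way from the gas phase into the SMD (solvation model based on density) continuum model of acetonitrile, at B3LYP-D3(BJ)/def2-SVP, in electronic energy: the two values count as about the same.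

Where does the step lead? The path ends with a reaction energy that comes to -4.9 kcal/mol between the minima at the two ends of the path, in electronic energy at ωB97M-V/def2-TZVP//B3LYP-D3(BJ)/def2-SVP in the gas phase. The calculation also shows a reaction energy that comes to -2.0 kcal/mol between the reactant and the product, each at its lowest located minimum, in electronic energy at ωB97M-V/def2-TZVP//B3LYP-D3(BJ)/def2-SVP in the gas phase. The blind forecast of -5.0 kcal/mol for the reaction energy in electronic energy between the reactant and the product, each at its lowest located minimum at ωB97M-V/def2-TZVP//B3LYP-D3(BJ)/def2-SVP in the gas phase lies 3.0 kcal/mol under the calculated value.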